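`C[C:3]#[N+:4][N-:1]c1ccccc1.CO[C:9]#[C:8]C`

A phenyl group sits on N1 of the nitrile imine `C[C:3]#[N+:4][N-:1]c1ccccc1`, and a methyl group sits on C3, at the other end of the chain of three atoms C3, N4 and N1. The middle atom, N4, carries no group at all. In the alkyne `CO[C:9]#[C:8]C` a methoxy group sits on C9, its oxygen bonded directly to that carbon, and a methyl group sits on C8. The product is `CO[c:9]1[n:1](-c2ccccc2)[n:4][c:3](C)[c:8]1C`. The step drawn here, read from left to right, is a 1,3-dipolar cycloaddition of a nitrile imine to an alkyne.

The nitrile imine is drawn with a positive formal charge on N4 and a negative formal charge on N1, with a triple bond joining C3 and N4 and a single bond joining N4 and N1. The alkyne has its triple bond between C9 and C8 and carries no formal charge, and the product is drawn without formal charges as well. No hydrogen atom sits on any of the five atoms involved, and no hydrogen shifts between the molecules. Two bonds form between the two reactants, and no bond breaks. C3-C8 forms between the two carbons that each carry a methyl group. N1-C9 forms between the nitrogen that carries the phenyl group and the carbon that carries the methoxy group. C3-N4 stays in place as a ring bond of the product, its order going down from the triple bond drawn in the nitrile imine. C8-C9 likewise stays in place as a ring bond, its order going down from the triple bond drawn in the alkyne. The nitrogen-nitrogen bond of the nitrile imine also stays in place and becomes a ring bond.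

The product ring is five-membered, with three atoms from the nitrile imine and two from the alkyne: C9, N1, N4, C3 and C8, with C8 closing back onto C9. Each group keeps its atom. The phenyl group on N1 and the methoxy group on C9 now stand on neighbouring ring atoms, as do the methoxy group and the methyl group on C8, and the two methyl groups on C8 and C3. N4 remains bare, bonded to N1 and C3 alone. Every atom of both reactants ends up in the product.

Energies are electronic, at B3LYP-D3(BJ)/def2-SVP in the gas phase, counted from the complex of the two partners; how far a bond has come means the share made of its change in Wiberg bond order between the path's two ends. The barrier comes to 12.7 kcal/mol, the reaction energy to -103.7 kcal/mol. At the saddle point C3-C8 measures 2.42 Å (bond order 0.18) and N1-C9 measures 2.37 Å (bond order 0.17). The 149 steps of its class, computed alike, have a median of 15% for how far the two forming bonds have come at the saddle point, and eight of ten lie between 13% and 17%; here it is 14% on the mean: this step lies at the lower edge of that span, within a point of its end. Up to a reaction energy of -107.9 kcal/mol, their median, these steps make up the more downhill half, with saddle points at a median of 14%; the other half at 16%: 2 points apart, the more downhill half the less far along, but step by step the tie is weak (a correlation of +0.44 between reaction energy and progress; under +0.50): in this class the two halves do not part clearly; this step is of the less downhill half. Three classes, computed alike and ordered by their median reaction energies, each with that median and, behind it, the median of how far the bonds have come at its saddle points: this step's own class, 149 steps: -107.9 kcal/mol, 15%; 209 steps of the kind a four-electron ring opening of a 2H-oxete: -27.6 kcal/mol, 48%; 210 steps of the kind a Diels-Alder reaction of an azine with an alkene: -7.0 kcal/mol, 42%. In this step's class the bonds have come within 2 points of the class's median in eight of ten or more of the steps: so much to allow for on a next step of the class. At the more reliable ωB97M-V/def2-TZVP the median reaction energy for the Diels-Alder reaction of an azine with an alkene would be about -13 kcal/mol in place of -7.0 kcal/mol.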